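Two bonds are my business here, one to make and one to break, and I write them down with the structures: `c1cccc(-n2[c:2](c(Cc3c(C(F)(F)F)cccc3)c(n2)C)[O-:1])c1.[CH3:9][Cl:4]>>FC(F)(c1ccccc1Cc1[c:2]([O:1][CH3:9])n(-c2ccccc2)nc1C)F.[Cl-:4]`. O1-C9 forms. C9-Cl4 breaks. The step is a halide displacement at carbon by an aryloxide.

Now the neighbours. In the substrate, O1 carries the formal negative charge, and it sits on C2. C2 is a ring carbon. One of its ring neighbours is the nitrogen with the phenyl group. The other is the carbon with the methylene link to the benzene ring that has the trifluoromethyl group. The heterocycle has five ring atoms, two of them nitrogens side by side. C9 is a methyl carbon, with three hydrogens and Cl4 on it. In the products, Cl4 is chloride and carries the negative charge.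

That leaves me with questions. How close are O1 and C9 at the saddle point? How stretched is C9-Cl4? Do the three atoms line up? Which partner gives electrons? How large is the barrier?

I take the distances. The chloromethane has C9-Cl4 of length 1.80 Å at the reactant end of the path. The computed saddle point has lengths of 1.88 Å for O1-C9 and 2.36 Å for C9-Cl4 at the saddle. Around C9, it shows an angle O1-C9-Cl4 of 177° in the transition state. The product has O1-C9 at 1.47 Å at the path's product end.

Distances alone are too coarse for me, so I turn to the bonding, and charges and Wiberg bond orders are those of GFN2-xTB. What do the two reacting bonds look like at the saddle point? I read O1-C9 with a bond order of 0.48 at the saddle, beside C9-Cl4 with a bond order of 0.37. The bond that holds O1 to the ring matters too, and the same structure has C2-O1 with a bond order of 1.23.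

Which partner gives? The substrate has given up charge at the transition state, and the chloromethane has taken up charge at the saddle point.

I move on to the height, and numbers mean gas-phase free energy (298 K and 1 atm, Grimme's treatment of low modes), counted from the separated molecules, save where noted. Energies and coordinates were computed with OrbMol v2, a neural network potential. How high is it? The calculation returns a barrier that comes to 24.0 kcal/mol. One question remains: where does the step finish? The two sides differ by a reaction energy of 13.8 kcal/mol between the separate, relaxed molecules of the two sides. The barrier belongs to one initial conformer. The potential approximates ωB97M-V in def2-TZVPD. The uphill reaction energy belongs to the gas phase, where nothing solvates the small halide ion; in a polar solvent such an alkylation as a rule runs downhill.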